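Study notes on this step, structures first. The reaction as drawn: `COC(=O)[N-:6][N+:8](C)=[CH2:1].CO[C:9](C)=[CH2:3]>>COC(=O)[N:6]1[N:8](C)[CH2:1][C@:9](C)(OC)[CH2:3]1`

In the left-hand molecule N8 carries the formal positive charge. It bears a methyl group and is double-bonded to C1, a methylene end with two hydrogens and nothing else on it. Its neighbour N6 carries the formal negative charge and bears the ester group, a methoxycarbonyl. In the alkene, C9 bears a methyl group and a methoxy group, and C3 is again a bare methylene end.

As drawn, from left to right, this step is a 1,3-dipolar cycloaddition of an azomethine imine to an alkene.

Two bonds form, C1-C9 and N6-C3. Each of them has a methylene carbon at one end: C1 in the first case, C3 in the second. C1-N8 drops to a single bond. C9-C3 drops to a single bond. The drawn product holds a five-membered ring with two neighbouring nitrogens. In that product C9 has four neighbours, none of them hydrogen: its methyl carbon, its methoxy oxygen, C1 and C3. N6 keeps the ester group, N8 keeps its methyl group, and the formal charges on both are gone. The transition state on this path is the exo one, with the methyl group on C9 as the reference group.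

Two conventions for what comes next. Here energies are given in electronic energy at B3LYP-D3(BJ)/def2-SVP in the gas phase, unless something else is named, and a barrier is counted from the complex of the two partners. Also, the charges are IAO charges and the bond orders are of Wiberg's kind, in the IAO basis.

Take the atom pairs C1 and C9, N6 and C3, near the start of the stretch: at 3% of the stretch of the path in which the bonds change the electronic energy at B3LYP-D3(BJ)/def2-SVP in the gas phase is 8.8 kcal/mol above the complex of the two partners, with C1-C9 at 2.75 Å (bond order 0.05), N6-C3 at 2.60 Å (0.06).

Where does the transition state lie along the formation of C1-C9 and N6-C3? The transition state comes at 46% of the stretch of the path in which the bonds change.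

How high is the barrier to forming C1-C9 and N6-C3? The calculation finds a barrier of 17.3 kcal/mol in electronic energy above the complex of the two partners at B3LYP-D3(BJ)/def2-SVP in the gas phase. Beside it stands a barrier of 21.3 kcal/mol in electronic energy above the complex of the two partners at ωB97M-V/def2-TZVP//B3LYP-D3(BJ)/def2-SVP in the gas phase.

How far have C1-C9 and N6-C3 come at the transition state? The two forming bonds have made 35% of their change in bond order at the transition state, on average: by that measure (under 40% early, over 60% late) it is early; where it lies on the way, in per cent of the stretch, is another measure.

Along the path the bonds change in one stage.

Back to the atoms C1, C9, N6 and C3 once more: at 50% of the stretch of the path in which the bonds change the electronic energy at B3LYP-D3(BJ)/def2-SVP in the gas phase is 17.2 kcal/mol above the complex of the two partners, with C1-C9 at 2.13 Å (bond order 0.42), N6-C3 at 2.19 Å (0.35).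

The point at 50% of that stretch is not the path's end: its energy stands 52.0 kcal/mol above the minimum at the product end of the path. The step as a whole comes out with a -34.8 kcal/mol reaction energy in electronic energy between the minima at the two ends of the path at B3LYP-D3(BJ)/def2-SVP in the gas phase.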